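The groups around the reacting atoms can be read off the drawn step, `CC(=O)OC[C:1](=[C:9]=[O:4])[C:5](C)=[O:3].FC(F)(F)[CH:2]=[O:6]>>CC(=O)OC[C:1]1=[C:5](C)[O:3][C@H:2](C(F)(F)F)[O:6][C:9]1=[O:4]`. The partner `CC(=O)OC[C:1](=[C:9]=[O:4])[C:5](C)=[O:3]` is a ketene: C1 is double-bonded to C9, and C9 is double-bonded to O4. Two further groups stand on C1. One is an acetoxymethyl group, whose methylene carbon links C1 to the oxygen of an ester group. The other is an acetyl group, with C5 as its carbonyl carbon, O3 as its carbonyl oxygen and a methyl group on C5. Read from O3 through C5 and C1 to C9, the molecule offers a chain of four atoms, with a carbon-oxygen double bond at one end and the ketene unit at the other. The partner `[O:6]=[CH:2]C(F)(F)F` is an aldehyde: C2 carries one hydrogen and a trifluoromethyl group, and it is double-bonded to O6. The two ends of the chain, O3 and C9, can thus meet the two atoms of this carbonyl group. The product `CC(=O)OC[C:1]1=[C:5](C)[O:3][C@H:2](C(F)(F)F)[O:6][C:9]1=[O:4]` shows how they meet: O3 is bonded to C2, and O6 is bonded to C9. No bond breaks in this step. Walking round the product gives C1, C5, O3, C2, O6 and C9, a six-membered ring with two oxygen atoms. Its one carbon-carbon double bond carries the methyl group and the acetoxymethyl group, neither of which takes part in the change. C9 is now the carbonyl carbon of a cyclic ester, with O4 as its carbonyl oxygen, and C2 is a stereocentre bearing hydrogen, the trifluoromethyl group and two ring oxygens.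

Each number in a solvent rests on single points at the gas-phase geometries, in electronic energy at B3LYP-D3(BJ)/def2-SVP, and is set against the gas phase; the barrier is counted from the complex of the two partners; up to 0.5 kcal/mol counts as about the same. The calculation gives this step a barrier of 10.8 kcal/mol in the gas phase. In acetonitrile the conductor-like model lowers the barrier by 0.9 kcal/mol and SMD lowers it by 1.1 kcal/mol. In toluene the conductor-like model lowers the barrier by 0.4 kcal/mol and SMD lowers it by 0.6 kcal/mol: the first counts as about the same as in the gas phase. In the conductor-like model the barrier comes out about the same in acetonitrile and in toluene: 0.5 kcal/mol apart. By charge is meant the IAO charge. The labelled atoms are C1, C5, O3, C9 and O4 of the ketene partner and C2 and O6 of the aldehyde: O3-C2 forms, C9-O6 forms, C5-C1 rises to a double bond, O3-C5 drops to a single bond, C1-C9 drops to a single bond and C2-O6 drops to a single bond. The labelled atoms bear about as much charge, whatever its sign, at the transition state as at the reactant end of the path. In every 100 steps computed alike whose labelled atoms bear about as much charge, signs aside, at the transition state, acetonitrile in the conductor-like model lowers the barrier in 46, raises it in 18 and leaves it about the same in 36: this step belongs to the 46 with the lower barrier; in SMD acetonitrile lowers this step's barrier.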